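Note to self on a fragmentation case, forecast against calculation. The forecaster saw the drawn structures, the bonds that change, and nothing numerical. The reactant is `CCNC(OC)C(=O)O`, labelled `C[O:9][CH:8](C(=O)O)[NH:1][CH2:4]C`. The products are `[H]/[N:1]=[CH:8]\C(=O)O` and `C[CH2:4][O:9]C`. Reading the drawing: N1 carries the ethyl group through C4 and is bonded to C8. C8 also carries the methoxy oxygen O9 and the carboxylic acid group. Between the reactant and the products C4-O9 forms, C4-N1 breaks and O9-C8 breaks, and in the product drawing C8-N1 rises to a double bond. The reacting atoms N1, C8, O9 and C4 make a ring of four atoms at the transition state.

Now the forecast. The forecaster reasoned that C4 undergoes a substitution in which the incoming oxygen and the departing nitrogen sit on the same side. It thought that such an attack on a saturated carbon is very unfavourable, so it expected a very high barrier. The forecaster judged that alkyl shifts tied to a fragmentation belong to a range of very high barriers, and it guessed a value in the lower part of that range.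

For the geometry, the forecaster pictured C4 as a cation-like ethyl centre between N1 and O9, and it expected the C4-N1 distance to be long. The forecaster thought that the methoxy oxygen must swing toward C4, so it expected O9-C8 to be strongly stretched as well. The forecaster argued that the nitrogen lone pair could help release the methoxy group. It also reasoned that charge separation is costly without a surrounding medium, so O9-C8 cleavage should need compensation from the new bond to C4.

On the look of the transition state, the forecaster reasoned that two extended breaking bonds would argue for a product-like picture. It thought that the long forming bond would count against that, and it guessed central.

Bond orders (Wiberg, IAO basis) and IAO charges are ours, at B3LYP-D3(BJ)/def2-SVP on the geometries of the RGD1 data set. The saddle point and the energies are that set's own: electronic energies at B3LYP-D3/TZVP in the gas phase, each side as the set optimised it, each molecule on its own. The set assigned the saddle point to this reaction with a trained classifier, and it reports no path followed from it at a DFT level.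

Geometry of the four-atom ring comes next in these notes. For the nitrogen-to-ethyl bond the optimised saddle point has a C4-N1 distance of 2.41 Å at the transition state. The forecast of 2.15 Å for C4-N1 is 0.26 Å shorter than the calculated value. The bond from C8 to the methoxy oxygen shows an O9-C8 distance of 1.60 Å. On that length, the forecast of 2.00 Å for O9-C8 is 0.40 Å longer than the calculated value. The new bond stands at a C4-O9 distance of 2.08 Å.

The bond orders describe the same picture. Among the two breaking bonds, the bond order of O9-C8 at the transition state, 0.65, is larger than that of C4-N1, 0.38. The ring's other two bonds have a C4-O9 bond order of 0.37 at the transition state and a C8-N1 bond order of 1.31.

How far has each bond come, as a share of its change? C4-N1 has made 62% of its change in bond order, and C4-O9 has made 38% of its change in bond order. O9-C8 has made 27% of its change in bond order. C4-N1 is further along than C4-O9 at the transition state, and at the transition state, C4-N1 is further along than O9-C8. Over the set, on average the three forming and breaking bonds stand at 42% of their change in bond order at the transition state, with a synchronicity of 0.77 at the transition state. As for where the saddle point sits, the blind forecast that the transition state would be central holds: the saddle point is central.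

Energies close the notes. The two sides differ by a reaction energy of 14.8 kcal/mol. For the back reaction there is a reverse barrier above the separate products that comes to 70.4 kcal/mol. In the forward direction the data set has a barrier of 85.2 kcal/mol above the reactant. Against this number, the blind forecast of 90.0 kcal/mol for the barrier lies 4.8 kcal/mol over the calculated value.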